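`CC(C)(C)c1cc[c:5]([C:3](=[O:6])[NH:2][c:4]2[cH:7]csc2C(Nc2cccc(/C(=N/[H])N)c2)=O)cc1`

How high is the barrier to turning this amide about C3-N2? The drawing comes first: `CC(C)(C)c1cc[c:5]([C:3](=[O:6])[NH:2][c:4]2[cH:7]csc2C(Nc2cccc(/C(=N/[H])N)c2)=O)cc1`. Carbonyl carbon C3 bears O6 and joins through C5 to a benzene ring with a tert-butyl group opposite that link. N2 carries H2 and C4, a carbon of a thiophene ring; C7 is the ring neighbour of C4, and the other neighbour bears a carboxamide whose nitrogen leads to a benzene ring with an amidine group. The moving part is the C3-N2 link. The motion is a turn about the bond from carbon to nitrogen of an N-aryl amide. C4 and H2 trade places: C4 is on the side of O6 in the form it leaves, H2 in the form it reaches. The answer comes in stages, a forecast from the drawing alone and then a calculation. The neural network potential OrbMol v2 gave structures and energies.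

The forecaster took the starting form for an ordinary trans secondary amide, nearly planar, with the thiophene conjugated to the amide, a weak contact from the hydrogen on C7 to O6, and H2 bonded to the oxygen of the neighbouring ring carboxamide. Turning, the forecaster reasoned, broke the donation of the nitrogen lone pair into the carbonyl, and the aryl group on C3 and the thiophene on N2 both competed for conjugation, which weakened the partial double bond and put the cost somewhat below that of a simple secondary amide. The gas phase offered no polar stabilisation of the ground state, which pointed the same way. Against this, the hydrogen bond at H2 slightly increased nitrogen donation and might be strained at the saddle point. For the end form the forecaster pictured a cis amide with the tert-butylphenyl ring pressed against the thiophene, either ring or both twisting and losing conjugation and the contact at O6, while the hydrogen bond at H2 largely survived. At the transition state the forecaster saw a pyramidal nitrogen and a C3-N2 bond with almost single-bond character, stretched well beyond its starting value.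

The calculation followed the turn from minimum over the saddle point to the other minimum. The potential approximates ωB97M-V with def2-TZVPD. Energies come first, geometry after. The measure is gas-phase electronic energy, from the starting minimum. The computation returns a 15.1 kcal/mol barrier. The path started from a single initial conformer. The guess for the barrier, 16.0 kcal/mol, lay 0.9 kcal/mol too high. The end lies 6.5 kcal/mol above the start. The forecast of 5.5 kcal/mol for the end minus the start lay 1.0 kcal/mol too low. The profile also carries a barrier of 8.6 kcal/mol for the way back.

The geometry follows. C3-N2 moves from 1.37 Å through 1.44 Å at the saddle point to 1.38 Å. The guess of 1.44 Å for the axis at the transition state met the computed value. The total of the bond angles around N2 is 360° in the form it leaves, about 345° at the saddle and 360° in the form it reaches. In the form it leaves the departure from flat about N2-C4 is about 0°, at the transition state about 30°, in the form it reaches about 20°. The torsions trace the turn itself. In the form it leaves the torsion angle O6-C3-N2-H2 is about 175°, at the saddle point 69°, in the form it reaches about 15°. The torsion O6-C3-N2-C4 passes from about -5° through -69° in the transition state to about -160°. At the saddle point C4 and H2 straddle the carbonyl plane and lean toward O6. C3-O6 moves from 1.22 Å through 1.20 Å at the saddle point to 1.21 Å. C3-C5 is 1.50 Å in the form it leaves, 1.48 Å in the transition state and 1.49 Å in the form it reaches. A turn about C5-C3 comes with the motion. The path has this scope. Only one of the two paths over the top was calculated.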